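`C[CH:8]=[C:4]=O.C1COC([CH:6]=[O:2])O1`

Two new bonds have to be made, C8-C6 and C4-O2, and two double bonds give way: C8-C4 drops to a single bond, and C6-O2 drops to a single bond. The whole scheme, with labels on the reacting atoms, is `C[CH:8]=[C:4]=O.C1COC([CH:6]=[O:2])O1>>C[C@@H:8]1[C:4](=O)[O:2][C@@H:6]1C1OCCO1`.

One partner is methylketene, `C[CH:8]=[C:4]=O`. It has four heavy atoms in a row. C8 carries a methyl group and one hydrogen and is double-bonded to C4, and C4 carries nothing but C8 and its own oxygen.

The other partner is an aldehyde, `C1COC([CH:6]=[O:2])O1`. C6 is the formyl carbon, with O2 as its oxygen, one hydrogen on it, and a cyclic acetal as its third neighbour. That acetal ring has five members, three carbons and two oxygens, and its backbone is two methylene groups. The ring carbon joined to C6 bears one hydrogen and both ring oxygens, so two oxygens stand on the atom next to C6.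

The product is `C[C@@H:8]1[C:4](=O)[O:2][C@@H:6]1C1OCCO1`, a lactone built on a four-membered ring of three carbons and one oxygen. Going round that ring, the atoms run C8, C4, O2, C6 and back to C8. C4 is now the lactone carbonyl carbon, and O2 is the ring oxygen between C4 and C6. The methyl group stays on C8, which also keeps its hydrogen and stands next to the carbonyl carbon. The acetal ring stays on C6, which also keeps its hydrogen and stands next to the ring oxygen. C8 and C6 are neighbours in the ring, so the methyl group and the acetal ring end up on adjacent ring carbons, and both of these carbons are drawn with a defined configuration. Everything else goes through as drawn: the acetal ring is untouched, and the oxygen on C4 stays a carbonyl oxygen.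

This reaction's class has a card, which rests on 36 reactions of our own computing; each is, as drawn, a [2+2] cycloaddition of a ketene with a carbonyl compound to a beta-lactone, and has a path that joins its two ends; all of them pair a monosubstituted ketene with an aliphatic aldehyde, and vary in the group on the ketene's end carbon and in the group that bears the formyl group. The level is ωB97M-V/def2-TZVP//B3LYP-D3(BJ)/def2-SVP in the gas phase, the energies are electronic, and a barrier counts from the separated molecules. The card's median barrier is 17.1 kcal/mol, and eight of ten of its barriers lie between 11.7 kcal/mol and 22.3 kcal/mol. Tried on its own members, each left out in turn, the median of the others misses the calculated barrier by 3.3 kcal/mol on the mean; 44% of these estimates lie within two kcal/mol. Left out in its turn, this reaction is given 17.0 kcal/mol. Its calculated barrier is 21.7 kcal/mol. Among the card's barriers this one lies inside the span that holds eight of ten. The estimate missed by 4.7 kcal/mol, too low; that is larger than the card's mean error of 3.3 kcal/mol. At the saddle point, C8-C6: between 2.17 Å and 2.48 Å in eight of ten of the card's reactions, 2.31 Å by the card's estimate, 2.20 Å in the calculation; C4-O2: between 1.66 Å and 1.99 Å in eight of ten of the card's reactions, 1.87 Å by the card's estimate, 1.92 Å in the calculation. The saddle point is early, judged by how far the bond changes have come.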